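A: Here is the structure: `[H]/N=c1\[c:6]([C:7]#N)[c:9](-[c:4]2[c:1](ccc[cH:8]2)[O:2]C)[cH:3]c(-c2ccsc2)[nH]1`

B: Start at the thiophene, bonded to a ring carbon beside the ring nitrogen that carries hydrogen. Going on around that six-membered ring, C3 comes next, then C9, which is bonded to C4 of a benzene ring.

A: The moving part is C4-C9, with the benzene ring turning about it. The step is a biaryl-type turn through the plane.

B: What flanks that bond? Of the four atoms beside the axis, C6 bears a cyano group, C3 bears a hydrogen, C1 bears a methoxy group and C8 bears a hydrogen. A neural network potential named OrbMol v2 yielded both geometries and energies. In the flat form C1 lines up with C3, and C8 with C6.

A: The blind forecaster began with the start and pictured it strongly twisted, as ortho groups on both rings and the usual hydrogen contacts pushed the dihedral somewhat past that of plain biphenyl. Some conjugation between the electron-rich anisole ring and the electron-poor cyano ring held it back from perpendicular. The forecaster took this passage as the easier flat form, as the alternative pressed oxygen straight against the nitrile. Oxygen seemed compact, with its methyl group able to point away, and its contact with H3 looked cheap, perhaps even faintly attractive. The slim nitrile carbon sat tight against H8 and looked a bit costlier. Splayed rings and a stretched C4-C9 bond relieved part of that, regained conjugation repaid a little more, and the forecaster added a cost for each ortho group to the cost of plain biphenyl.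

B: How far do the rings turn in the calculation? The angle between the two ring planes goes from about 60° before the turn to 0° in the transition state and to about 60° after the turn. The torsion C1-C4-C9-C6 measures 180° in the transition state.

A: And the frame around the bond? C4-C9 moves from 1.48 Å before the turn to 1.51 Å at the saddle and to 1.48 Å after the turn. The angle C4-C9-C6 reads 124° in the transition state, against 121° before the turn and 121° after the turn.

B: Which contacts mark the passage? Where C1 passes C3, the nearest approach is O2···H3 at 1.93 Å. Where C8 passes C6, the nearest approach is H8···C7 at 2.05 Å.

A: What does the turn cost? Values are gas-phase electronic energy, measured from the first minimum. The turn faces a 10.7 kcal/mol barrier. The barrier is that of a single initial conformer. The end lies at 0.1 kcal/mol against the start, which counts as level. The potential approximates ωB97M-V in def2-TZVPD.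

B: And the forecast? For the barrier the guess came to 5.0 kcal/mol, 5.7 kcal/mol too low. The forecast of 55° for the twist at the start was about 5° too narrow. Only this passage was computed, not the one that brings C1 past C6.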